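`FC(F)(F)[C@@H:5]([CH:7]=[CH2:6])[CH2:3][C:9](F)=[CH2:4]`

The ring I have to watch is made of six atoms: C6, C7, C5, C3, C9 and C4. I write the step out: `FC(F)(F)[C@@H:5]([CH:7]=[CH2:6])[CH2:3][C:9](F)=[CH2:4]>>FC(F)(F)/[CH:5]=[CH:7]/[CH2:6][CH2:4][C:9](F)=[CH2:3]`. I read the left side. C7 is double-bonded to C6, and C6 is a methylene end. C9 is double-bonded to C4, and C4 is a methylene end as well. C7 is joined to C5, C5 to C3, and C3 to C9. So the six atoms lie in an open chain with C6 and C4 at its two ends. C5 carries the trifluoromethyl group. C9 carries the fluorine. Now the right side. C5 and C7 share a double bond, with the trifluoromethyl group still on C5. C9 keeps its fluorine and is double-bonded to C3. That settles the bookkeeping. One bond must form: C6-C4. One bond must break: C5-C3. C7-C5 rises to a double bond. C3-C9 rises to a double bond. C6-C7 drops to a single bond. C9-C4 drops to a single bond. The step drawn here, read from left to right, is a Cope rearrangement.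

Three things stay open for me: where the transition state lies, how high it stands, and how far the bonds have changed there. For the bonds, by bond order is meant the Wiberg bond order in the IAO basis, by charge the IAO charge. For the energies, unless something else is named, barriers are counted from the minimum at the reactant end of the path and given in electronic energy, in the gas phase, at B3LYP-D3(BJ)/def2-SVP.

I take the path from the reactant end. The atoms to watch are C6 and C4, and C5 and C3. Once 25% of the stretch of the path in which the bonds change lies behind, the electronic energy at B3LYP-D3(BJ)/def2-SVP in the gas phase has come to 23.7 kcal/mol above the minimum at the reactant end of the path; C6-C4 measures 2.32 Å (bond order 0.17), C5-C3 measures 1.79 Å (0.79).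

Where does the transition state lie? The transition state is reached at 49% of the stretch of the path in which the bonds change. At that saddle point the six ring atoms lie roughly as in the chair form of cyclohexane. How high does the saddle point stand? The calculation gives a barrier of 32.9 kcal/mol at B3LYP-D3(BJ)/def2-SVP in the gas phase, in electronic energy, above the minimum at the reactant end of the path. Beside it I set a barrier of 38.6 kcal/mol at ωB97M-V/def2-TZVP//B3LYP-D3(BJ)/def2-SVP in the gas phase, in electronic energy, above the minimum at the reactant end of the path. How far have C6-C4 and C5-C3 changed in bond order at the saddle point? At the transition state the two forming and breaking bonds stand, on average, at 49% of their change in bond order; under 40% counts as early and over 60% as late, so it is central; the per cent of the stretch measures something else, the place on the way. I note one plain fact as well: along the path the bonds change in one stage.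

Now I go back to C6 and C4, and to C5 and C3. Once 98% of the stretch of the path in which the bonds change lies behind, the electronic energy at B3LYP-D3(BJ)/def2-SVP in the gas phase has come to 12.4 kcal/mol above the minimum at the reactant end of the path; C6-C4 measures 1.59 Å (bond order 0.93), C5-C3 measures 2.56 Å (0.06). The path goes on beyond the point at 98% of that stretch: the energy there is still 12.1 kcal/mol above the minimum at the product end of the path. The step carries a reaction energy of 0.3 kcal/mol at B3LYP-D3(BJ)/def2-SVP in the gas phase, in electronic energy, between the minima at the two ends of the path.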